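A methylene group stands at each reacting carbon in the step as drawn, `[CH2:6]=[N+:4]=[N-:3].[CH2:5]=[S:9]>>[CH2:6]1[N:4]=[N:3][CH2:5][S:9]1`, and C5 and C6 each carry two hydrogens and no other substituent. As drawn, from left to right, this step is a 1,3-dipolar cycloaddition of a diazo compound to a thiocarbonyl group. On the left, `[CH2:6]=[N+:4]=[N-:3]` is diazomethane: C6 is double-bonded to N4, which bears the formal positive charge, and N4 is double-bonded to the terminal N3, which bears the formal negative charge. Its partner `[CH2:5]=[S:9]` is thioformaldehyde, with C5 double-bonded to S9 and neither atom formally charged. On the right stands one neutral molecule, 2,5-dihydro-1,3,4-thiadiazole `[CH2:6]1[N:4]=[N:3][CH2:5][S:9]1`, a five-membered ring of C6, N4, N3, C5 and S9. The new bonds are C6-S9 and N3-C5. C6-N4 drops to a single bond, and S9-C5 drops to a single bond. The two levels differ in how the energy is computed, not in the structures: the geometries are those of B3LYP-D3(BJ)/def2-SVP; each reaction energy is taken between the separate, relaxed molecules of the two sides; all energies are electronic energies in the gas phase. The reaction energy of this step is -35.7 kcal/mol at B3LYP-D3(BJ)/def2-SVP, -34.5 kcal/mol at B3LYP-D3(BJ)/def2-TZVP; the shift is +1.2 kcal/mol. For this class (71 counted steps), the same change of level shifts the reaction energy by +3.5 kcal/mol in the median, by +2.7 kcal/mol to +4.6 kcal/mol in eight of ten; this step, one of those counted, lies under that span. For a further step in this class, the class's rule gives that step's reaction energy at B3LYP-D3(BJ)/def2-TZVP as the one at B3LYP-D3(BJ)/def2-SVP plus 3.5 kcal/mol, with a margin of 1.1 kcal/mol (how far that span reaches from its median); the margin tells how well the one level can stand in for the other in this class, not how accurate either is. Worked on this step, -35.7 kcal/mol plus 3.5 kcal/mol makes -32.2 kcal/mol; the value computed at B3LYP-D3(BJ)/def2-TZVP is -34.5 kcal/mol; the difference, 2.3 kcal/mol, is outside the margin.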